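`C[C:4]1(C)[CH:2]=[CH:9][CH:5]=[C:7](c2ccco2)[S:8]1>>C[C:4](C)=[CH:2]/[CH:9]=[CH:5]\[C:7](c1ccco1)=[S:8]`

`CCO[C:7]1=[CH:5][CH:9]=[CH:2][C:4](C)(C)[S:8]1>>CCO[C:7](/[CH:5]=[CH:9]\[CH:2]=[C:4](C)C)=[S:8]`

The two reactions shown share their class: either one, taken from left to right as drawn, is a six-electron ring opening of a 2H-thiopyran, in which the bond from sulfur to the saturated ring carbon breaks, to an open-chain thiocarbonyl compound with a cis middle double bond.

The 2-furyl member and the ethoxy member start from the same kind of six-membered ring, one sulfur and five carbons, with two methyl groups on its one saturated carbon. On the left-hand side of both, the ring runs from S8 to C4, on through C2, C9 and C5 to C7, and back to S8. On the right-hand side the ring is gone: each member is an open chain, with the two methyl groups on C4 at one end and the sulfur S8 at the other. Between the two sides, the S8-C4 bond breaks. S8-C7, C4-C2 and C9-C5 each rise to a double bond, and C2-C9 and C5-C7 each drop to a single bond. One group tells the two members apart: a furan ring joined through one of its carbons in the 2-furyl member, an ethyl group joined through an oxygen in the ethoxy member. On both sides it stands directly on C7, an atom whose bonds change: on the left C7 is the ring carbon bonded to S8 and C5, on the right the chain carbon double-bonded to S8.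

Reaction energies are ranked with their signs, the more negative being the lower, and not ranked at 1.0 kcal/mol or less apart; only the level changes; the reaction energies stay electronic and in the gas phase; both reaction energies are defined alike: the difference between the reactant and the product, each at its lowest located minimum, with the left-hand side subtracted; the same structures, those optimised at B3LYP-D3(BJ)/def2-SVP, are used at both levels.

At B3LYP/def2-SVP, 7.2 kcal/mol is computed as the reaction energy of the 2-furyl member, -5.0 kcal/mol as that of the ethoxy member; the ethoxy member's reaction energy is the lower of the two, by 12.2 kcal/mol.

For the reaction energy at B3LYP-D3(BJ)/def2-SVP the calculation returns 11.2 kcal/mol for the 2-furyl member and -1.3 kcal/mol for the ethoxy member, so that the ethoxy member lies 12.5 kcal/mol lower.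

Run the ethoxy member's reaction forwards and the 2-furyl member's backwards, on paper: the energy of that exchange is the ethoxy member's reaction energy less the 2-furyl member's.

On going from B3LYP/def2-SVP to B3LYP-D3(BJ)/def2-SVP the reaction energy of the 2-furyl member shifts by +4.0 kcal/mol, the one of the ethoxy member by +3.7 kcal/mol; the difference reads -12.2 kcal/mol at B3LYP/def2-SVP and -12.5 kcal/mol at B3LYP-D3(BJ)/def2-SVP and so changes by 0.3 kcal/mol.

The count for this class covers 263 pairs built from 242 reactions: by size, reaction energies shift by 3.0 kcal/mol in the median and differences change by 0.3 kcal/mol; eight in ten differences change by no more than 1.5 kcal/mol; of 220 pairs with a lower member at B3LYP/def2-SVP, that member is still the lower at B3LYP-D3(BJ)/def2-SVP in 215, the other one in none, and the call is too close in 5; that count includes this pair.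

On a further pair from this class, the difference at B3LYP/def2-SVP is kept as the estimate at B3LYP-D3(BJ)/def2-SVP, with 1.5 kcal/mol either way covering eight cases out of ten; the ranking is kept in 215 of 220 ranked pairs; one reaction energy alone shifts by 3.0 kcal/mol in the median, at least double the 0.3 kcal/mol of a difference; the 1.5 kcal/mol reflects how the differences scatter, not how accurate either level is.

For this pair the rule is off by 0.3 kcal/mol, a miss within the 1.5 kcal/mol that covers eight pairs in ten; the ethoxy member stays the lower member, at B3LYP/def2-SVP and at B3LYP-D3(BJ)/def2-SVP.

How often such an estimate holds was counted on some computed cases of the class; for further cases it may hold less often.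

On the same geometries the more reliable ωB97M-V/def2-TZVP gives reaction energies of +18.8 kcal/mol for the 2-furyl member and +5.5 kcal/mol for the ethoxy member. In electronic energy the step for the ethoxy member is therefore uphill, not downhill.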